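Notes to self on the methyl transfer between `C=C(C)C(C)O` and `C=O`. Start with what sits where. In the alcohol, `C=C(C)[CH:6]([OH:3])[CH3:2]`, the carbinol carbon C6 carries four things: the hydroxyl oxygen O3 with its hydrogen H3, the methyl carbon C2, an isopropenyl group, and one hydrogen. The partner is formaldehyde, `[O:9]=[CH2:7]`, whose carbon C7 is doubly bonded to O9 and bears only hydrogens. The products are `C=C(C)C=O` and `CCO`.

Bookkeeping from the drawings: C7-C2 forms and O9-H3 forms. C2-C6 breaks and H3-O3 breaks. C6-O3 rises to a double bond, and C7-O9 drops to a single bond. The reacting atoms C2, C6, O3, H3, O9 and C7 close a ring of six atoms at the transition state. So a methyl group and a hydrogen both pass from the alcohol to formaldehyde.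

What would one guess from the structures alone? The forecaster reasoned that a migrating methyl carbon has to use a directional orbital and pass through a costly geometry with five neighbours. With no metal or acid at hand, it expected the barrier to be very demanding. The forecaster thought that the isopropenyl group would help only slightly through the conjugation of the developing carbonyl. The forecaster argued that passing a hydrogen between two oxygens should be much cheaper than moving the methyl group. It therefore expected H3-O3 to change before C2-C6, and it expected the path to run in two stages through one saddle point. The forecaster assumed a small reaction energy and a heavy-atom rearrangement at the top, so it expected a central transition state.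

Conventions before any numbers: the level is B3LYP-D3(BJ)/def2-SVP in the gas phase and the energies are given in electronic energy, unless something else is named; a barrier is counted from the complex of the two partners. Also, bond orders are Wiberg bond orders in the IAO basis.

Now walk the path from the reactant end. On the way up, the things to check are the four distances around the ring and what the energy is there: 26% into the stretch of the path in which the bonds change, the electronic energy at B3LYP-D3(BJ)/def2-SVP in the gas phase stands at 43.9 kcal/mol above the complex of the two partners; C7-C2 is 2.39 Å long (bond order 0.10), O9-H3 is 1.54 Å long (0.14), C2-C6 is 2.00 Å long (0.77), H3-O3 is 0.99 Å long (0.72).

Next thing to locate is the top. On its position along the path, the transition state comes at 52% of the stretch of the path in which the bonds change. Judged against the blind call, the blind forecast that the transition state would be central holds: judged by how far the bond changes have come, the transition state is central.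

How high is it? The path's own level yields a barrier in electronic energy above the complex of the two partners at B3LYP-D3(BJ)/def2-SVP in the gas phase that comes to 60.9 kcal/mol. A single-point check on the same geometry returns a barrier in electronic energy above the complex of the two partners at ωB97M-V/def2-TZVP//B3LYP-D3(BJ)/def2-SVP in the gas phase that comes to 68.1 kcal/mol. For the height, the blind forecast of 58.0 kcal/mol for the barrier in electronic energy above the complex of the two partners at B3LYP-D3(BJ)/def2-SVP in the gas phase was 2.9 kcal/mol too low.

Past the top, look at the same four contacts again on the product side, especially where H3 and C2 now stand: 75% into the stretch of the path in which the bonds change, the electronic energy at B3LYP-D3(BJ)/def2-SVP in the gas phase stands at 41.1 kcal/mol above the complex of the two partners; C7-C2 is 1.95 Å long (bond order 0.83), O9-H3 is 0.98 Å long (0.70), C2-C6 is 2.42 Å long (0.09), H3-O3 is 1.48 Å long (0.16).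

Do the bonds change one after the other? The midpoints of the two breaking bonds are what I want on file: C2-C6 reaches half of its change at 47% of the stretch of the path in which the bonds change, and H3-O3 reaches half of its change at 54% of that stretch. The two forming bonds come next: C7-C2 reaches half of its change at 55% of that stretch, and O9-H3 reaches half of its change at 55% of that stretch. As to sequence, the blind forecast that H3-O3 would change before C2-C6 along the path has the numbers leaning against it: they put C2-C6 ahead, though not by enough on every measure for a firm call. The forecast that the path would run in two stages does not hold: along the path the bonds change in one stage.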